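A: In `C/[C:6](=[N:9]\C1CC1)[N-:5][N+:1]#[C:8]c1ccc(F)cc1>>C[c:6]1[n:9](C2CC2)[c:8](-c2ccc(F)cc2)[n:1][n:5]1` one bond has to form, C8-N9, and none has to break. As drawn, from left to right, this step is a ring closure of an N-imidoyl nitrile imine to a 4H-1,2,4-triazole.

B: And the neighbouring bonds?

A: On the left C6-N9 is drawn double, N5-C6 single and C8-N1 triple; on the right these bonds lie in the ring. The product is a five-membered ring.

B: What sits on the reacting atoms?

A: A methyl group on C6, a cyclopropyl group on N9 and a fluorophenyl group on C8.

B: Then the open questions. How close have C8 and N9 come at the saddle point, and how far have the neighbouring bonds moved by then?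

A: The optimised structure has C8-N9 at 2.45 Å at the transition state, against C8-N9 at 1.39 Å at the product end of the path.

B: And in bond orders?

A: Bond orders are Wiberg bond orders in the IAO basis and charges are IAO charges, at B3LYP-D3(BJ)/def2-SVP. The calculation finds a C8-N9 bond order of 0.19 at the transition state. C8-N9 has made 13% of its change in bond order. Along the chain the structure carries an N5-C6 bond order of 1.15, a C8-N1 bond order of 2.18 and a C6-N9 bond order of 1.68.

B: Where does that put the saddle point on the path?

A: The saddle point is early.

B: Does charge shift at the two atoms that are joining?

A: The calculation has a charge of 0.08 e on C8 at the reactant end of the path and a charge of 0.13 e on C8 at the transition state. Next to these stand a charge of -0.37 e on N9 at the reactant end of the path and a charge of -0.34 e on N9 at the transition state.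

B: How high is the climb, then?

A: Unless something else is named, an energy here is an electronic energy at ωB97M-V/def2-TZVP on geometries from B3LYP-D3(BJ)/def2-SVP in the gas phase and a barrier is counted from the reactant at its lowest located minimum. Computed, the step has a barrier of 4.2 kcal/mol at ωB97M-V/def2-TZVP//B3LYP-D3(BJ)/def2-SVP in the gas phase, in electronic energy, above the reactant at its lowest located minimum.

B: And where does it end?

A: The step ends with a -62.5 kcal/mol reaction energy at ωB97M-V/def2-TZVP//B3LYP-D3(BJ)/def2-SVP in the gas phase, in electronic energy, between the reactant and the product, each at its lowest located minimum.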